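I start from the drawing: `COc1ccc([C:4]#[N+:3][O-:8])cc1.O=C[C:9](Cl)=[CH2:5]>>COc1ccc([C:4]2=[N:3][O:8][C@@:9](Cl)(C=O)[CH2:5]2)cc1`. Two bonds have to be made: C4-C5 and O8-C9. I find no drawn bond that has to break. C5-C9 drops to a single bond. C4-N3 stands triple on the left and double on the right. N3-O8 is drawn single on both sides, and I leave it at that.

Now I place the atoms. C4 carries the benzene ring with its methoxy group. N3 bears a formal positive charge and O8 a formal negative one. In the other molecule, C5 is a bare methylene end. C9 bears the chlorine and the aldehyde group. So C4 has to bond to the methylene end, and O8 has to bond to C9. The product has a new ring of five atoms. I walk round it: C4, N3, O8, C9, C5, and back to C4. In the product, N3 and O8 carry no formal charge. C9 ends with four different groups on it: O8, the chlorine, the aldehyde group and C5. The chlorine and the aldehyde group stay on C9, and the methoxy group stays on its ring.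

As drawn, from left to right, this step is a 1,3-dipolar cycloaddition of a nitrile oxide to an alkene.

Three things are open for me: where the transition state lies, how high it stands, and how the two new bonds share out the path. I fix my terms now. Unless something else is named, an energy here is an electronic energy at B3LYP-D3(BJ)/def2-SVP in the gas phase and a barrier is counted from the complex of the two partners. By bond order is meant the Wiberg bond order in the IAO basis, by charge the IAO charge.

I take the path from the reactant end. The atoms to watch are C4, C5, O8 and C9. 26% into the stretch of the path in which the bonds change, the electronic energy at B3LYP-D3(BJ)/def2-SVP in the gas phase stands at 11.1 kcal/mol above the complex of the two partners; C4-C5 is 2.17 Å long (bond order 0.29), O8-C9 is 2.50 Å long (0.13).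

Where does the transition state lie? 29% of the stretch of the path in which the bonds change lies before the transition state.

How high does it stand? The calculation finds a barrier that comes to 11.3 kcal/mol above the complex of the two partners, in electronic energy at B3LYP-D3(BJ)/def2-SVP in the gas phase. Beside it stands a barrier that comes to 15.3 kcal/mol above the complex of the two partners, in electronic energy at ωB97M-V/def2-TZVP//B3LYP-D3(BJ)/def2-SVP in the gas phase.

How far have the two forming bonds come at that saddle point? At the transition state the two forming bonds stand, on average, at 25% of their change in bond order; under 40% counts as early and over 60% as late, so it is early; the per cent of the stretch measures something else, the place on the way.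

Do C4-C5 and O8-C9 change together, or one after the other? Along the path O8-C9 lags behind C4-C5. C4-C5 has made half of its change by 37% of the stretch of the path in which the bonds change. O8-C9 has made half of its change by 68% of that stretch.

I go on along the path and look at C4, C5, O8 and C9 once more. 76% into the stretch of the path in which the bonds change, the electronic energy at B3LYP-D3(BJ)/def2-SVP in the gas phase stands at 14.4 kcal/mol below the complex of the two partners; C4-C5 is 1.57 Å long (bond order 0.93), O8-C9 is 1.91 Å long (0.59). From the point at 76% of that stretch the energy has 23.0 kcal/mol yet to fall to the minimum at the product end of the path. The whole step has a reaction energy of -37.4 kcal/mol between the minima at the two ends of the path, in electronic energy at B3LYP-D3(BJ)/def2-SVP in the gas phase. With the geometries unchanged, a better level, ωB97M-V/def2-TZVP, gives this step a reaction energy of -46.1 kcal/mol.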